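`O=CN[CH2:7][C:3]#[N:4]`

At the saddle point the reacting atoms C7, C3 and N4 form a ring of three atoms, and every bond change of this step takes place inside it. The reactant `O=CN[CH2:7][C:3]#[N:4]` carries a cyano group on the methylene carbon C7, which is also bonded to the nitrogen of a formamide unit. In the product `O=CN[CH2:7][N+:4]#[C-:3]` the same two atoms of the cyano group are still triply bonded to each other, but the group is attached through its other end: N4 now bears a formal positive charge and sits on C7, while C3 is terminal with a formal negative charge. Two bonds change. C7-C3 breaks, and C7-N4 forms. The formamide unit is drawn identically on both sides of the arrow and takes no part in the bond changes. The whole reaction is `O=CN[CH2:7][C:3]#[N:4]>>O=CN[CH2:7][N+:4]#[C-:3]`.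

The saddle point and the minima on both sides of it were optimised at B3LYP-D3(BJ)/def2-SVP, and every other level enters as a single point on those structures. How high is the climb from the reactant minimum to the three-membered arrangement, and how far does the number move when the level changes? As a convention, what follows is electronic energy at B3LYP-D3(BJ)/def2-SVP in the gas phase wherever nothing else is named, with each barrier counted from the minimum at the reactant end of the path.

According to the calculations, the barrier in electronic energy above the minimum at the reactant end of the path in the gas phase, always with the saddle point and the minima on both sides as optimised at B3LYP-D3(BJ)/def2-SVP, comes to 57.8 kcal/mol at B3LYP-D3(BJ)/def2-SVP, 58.2 kcal/mol at B3LYP/def2-SVP, 54.0 kcal/mol at M06-2X/def2-TZVP and 53.2 kcal/mol at ωB97M-V/def2-TZVP.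

What does the reaction energy come to at each of these levels? At the geometry's own level the calculation gives a reaction energy in electronic energy between the minima at the two ends of the path at B3LYP-D3(BJ)/def2-SVP in the gas phase that comes to 18.4 kcal/mol. With the dispersion term left out, the calculation gives a reaction energy in electronic energy between the minima at the two ends of the path at B3LYP/def2-SVP//B3LYP-D3(BJ)/def2-SVP in the gas phase that comes to 18.6 kcal/mol. The next level yields a reaction energy in electronic energy between the minima at the two ends of the path at M06-2X/def2-TZVP//B3LYP-D3(BJ)/def2-SVP in the gas phase that comes to 18.1 kcal/mol. The remaining one yields a reaction energy in electronic energy between the minima at the two ends of the path at ωB97M-V/def2-TZVP//B3LYP-D3(BJ)/def2-SVP in the gas phase that comes to 18.4 kcal/mol.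

The shifts of the barrier are then taken against the geometry's own level, in the same order. As for the dispersion term, at B3LYP-D3(BJ)/def2-SVP, in electronic energy, the D3(BJ) dispersion term moves the barrier, counted from the minimum at the reactant end of the path, by 0.4 kcal/mol, which counts as about the same. Set against B3LYP-D3(BJ)/def2-SVP, M06-2X/def2-TZVP//B3LYP-D3(BJ)/def2-SVP lowers the barrier, counted from the minimum at the reactant end of the path, by 3.7 kcal/mol, both in electronic energy in the gas phase. Set against B3LYP-D3(BJ)/def2-SVP, ωB97M-V/def2-TZVP//B3LYP-D3(BJ)/def2-SVP lowers the barrier, counted from the minimum at the reactant end of the path, by 4.6 kcal/mol, both in electronic energy in the gas phase.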